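Every bond stays where it is across this step, and start and end share one drawing: `S(c1c(cc(cc1)Cl)S(=O)(c1ccccc1F)=O)([N:1]1[CH2:7][CH2:4][C:5]([CH2:6]NS(=O)(C(F)(F)F)=O)([CH2:3][CH2:2]1)[C:8]#N)(=O)=O` The six-membered ring runs N1, C2, C3, C5, C4, C7. N1 carries an arylsulfonyl group whose aryl ring holds a chlorine and a second sulfonyl leading to a fluorophenyl ring. Across the ring, C5 carries the cyano carbon C8 and the methylene C6, and C6 leads to a trifluoromethylsulfonyl amide. The moving part is the ring itself: C3-C2-N1-C7-C4-C5. What happens here is a piperidine ring moving out of its chair. In the chair, C8 on C5 is equatorial and C6 on C5 is axial. The two minima are a chair and a twist-boat. The neural network potential OrbMol v2 produced the structures and energies.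

The forecaster took a plain six-membered carbon ring as the reference and read the drawing against it. The forecaster reasoned that N1, flattened by the strongly withdrawing arylsulfonyl group and carrying shorter bonds, had fewer torsional penalties than a ring methylene, which softened the torsions around C2-N1 and C7-N1 and lowered both the crossing point and the twist-boat a little. Axial C6 was judged to suffer contacts with the axial hydrogens on C2 and C7, and leaving the chair relieved part of that, more at the end than at the crossing point, with the fully substituted C5 also gaining relief from gauche crowding. The acidic amide hydrogen on the side chain seemed able to bond to the cyano group or to its own surroundings in both forms, and in the twist-boat C6 could swing toward the sulfonyl oxygens on N1 for a transannular hydrogen bond, but that reach looked geometrically demanding, so the forecaster counted it only partly. The large aryl group was taken to stay clear of the ring. The forecaster therefore committed to a barrier somewhat below the carbon ring and a modest end energy.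

Now the calculation. Barriers count from the first minimum, as gas-phase electronic energy, where nothing else is named. The step costs an 8.6 kcal/mol barrier in electronic energy. One starting conformer stands behind the barrier. The guess for the barrier in electronic energy, 8.5 kcal/mol, lay 0.1 kcal/mol too low. The same crossing carries a barrier of 8.5 kcal/mol in free energy at 298 K, Grimme's treatment of low modes. The second minimum sits 5.7 kcal/mol above the first in electronic energy. The guess for the end minus the start in electronic energy, 3.5 kcal/mol, lay 2.2 kcal/mol too low. In free energy at 298 K, end minus start is 5.5 kcal/mol. My notes also log 2.9 kcal/mol in electronic energy for the reverse step. The total of the bond angles around N1 reads 360° in the transition structure, against about 350° in the chair and about 355° in the twist-boat. The ring's puckering amplitude is 0.56 Å in the chair, 0.58 Å at the transition state and 0.74 Å in the twist-boat. The potential was fitted to ωB97M-V with def2-TZVPD. Whether this chair is the lower of the two was not computed. Other ways out of this chair, and the other chair, were not computed.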